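`CC(=O)[C:5]#[N+:8][S-:6].N#CC[N:4]=[CH2:9]`

Let us start at the board with the two molecules. On the left, C5 carries an acetyl group and is tied by a triple bond to N8, which bears the formal positive charge; S6 ends that chain with the formal negative charge. The partner has a bare methylene end at C9, doubly bonded to N4, and N4 carries a cyanomethyl group. Written out, the step is `CC(=O)[C:5]#[N+:8][S-:6].N#CC[N:4]=[CH2:9]>>CC(=O)[C:5]1=[N:8][S:6][N:4](CC#N)[CH2:9]1`.

As drawn, from left to right, this step is a 1,3-dipolar cycloaddition of a nitrile sulfide to an imine. This way round is computed here as a rival to the other one; whether partners of these two kinds take it in an experiment is not said here.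

Reading the right-hand side, we see that C5-C9 forms and S6-N4 forms, and a five-membered ring closes through C5, N8, S6, N4 and C9. C9-N4 drops to a single bond, and C5-N8 is drawn double in that ring. The acetyl group stays on C5 and the cyanomethyl group stays on N4.

We take the saddle point and the minima on both sides as optimised at B3LYP-D3(BJ)/def2-SVP in gas phase, and each further level is a single point on those structures. So how high is the barrier at each level, and how far apart do the levels stand? For our bookkeeping, unless something else is named, an energy here is an electronic energy at B3LYP-D3(BJ)/def2-SVP in the gas phase, and a barrier is counted from the separated molecules.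

On the geometry's own ground, the calculation gives a barrier in electronic energy above the separated molecules at B3LYP-D3(BJ)/def2-SVP in the gas phase that comes to 4.0 kcal/mol. Taking one basis set after the other, we next have a barrier in electronic energy above the separated molecules at B3LYP-D3(BJ)/6-31G(d)//B3LYP-D3(BJ)/def2-SVP in the gas phase that comes to 4.2 kcal/mol. Our third level brings a new functional and a new basis set, and its single point gives a barrier in electronic energy above the separated molecules at ωB97M-V/def2-TZVP//B3LYP-D3(BJ)/def2-SVP in the gas phase that comes to 9.7 kcal/mol.

Now the two ends of the path, in the same order. We begin with a reaction energy of -35.6 kcal/mol in electronic energy between the separate, relaxed molecules of the two sides at B3LYP-D3(BJ)/def2-SVP in the gas phase. Beside it we write a reaction energy of -35.4 kcal/mol in electronic energy between the separate, relaxed molecules of the two sides at B3LYP-D3(BJ)/6-31G(d)//B3LYP-D3(BJ)/def2-SVP in the gas phase. The third entry on the board is a reaction energy of -45.2 kcal/mol in electronic energy between the separate, relaxed molecules of the two sides at ωB97M-V/def2-TZVP//B3LYP-D3(BJ)/def2-SVP in the gas phase.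

Back to the barrier, and to the distance of each level from the geometry's own. In electronic energy in the gas phase, the change from B3LYP-D3(BJ)/def2-SVP to B3LYP-D3(BJ)/6-31G(d)//B3LYP-D3(BJ)/def2-SVP moves the barrier, counted from the separated molecules, by 0.2 kcal/mol, which counts as about the same. For our third level, in electronic energy in the gas phase, the change from B3LYP-D3(BJ)/def2-SVP to ωB97M-V/def2-TZVP//B3LYP-D3(BJ)/def2-SVP raises the barrier, counted from the separated molecules, by 5.7 kcal/mol.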